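Student: How far along is each new bond at the top of the climb, and how high is that climb?

Tutor: Good question; start from the drawing, `Brc1ccc([C:4]#[N+:1][CH2-:8])cc1.CN(C)C(=O)[C:6]#[N:3]>>CN(C)C(=O)[C:6]1=[N:3][CH2:8][N:1]=[C:4]1c1ccc(Br)cc1`. As drawn, from left to right, this step is a 1,3-dipolar cycloaddition of a nitrile ylide to a cyano group. Partner A is `[CH2-:8][N+:1]#[C:4]c1ccc(Br)cc1`, which bears N1, C4 and C8, and partner B is `CN(C)C(=O)[C:6]#[N:3]`, which bears N3 and C6.

In partner A, N1 stands between C4, which bears the bromophenyl ring, and C8, a methylene end. N1 carries a formal positive charge and C8 a formal negative one. In partner B, C6 bears the dimethylamide group and is triple-bonded to N3. Two bonds form, C4-C6 and C8-N3, and no bond breaks as drawn. C6-N3 is drawn triple in partner B and double in the product, and C4-N1 is drawn triple in partner A and double in the product. The product holds a five-membered ring.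

How long are the new bonds at the transition state, and how evenly have they grown? The transition state in the calculation, with a single imaginary frequency of 299i cm-1, has 2.22 Å for C4-C6 and 2.38 Å for C8-N3 at the transition state. Set beside them are C4-C6 at 1.51 Å at the product end of the path and C8-N3 at 1.45 Å.

By bond order is meant the Wiberg bond order in the IAO basis, by charge the IAO charge, at B3LYP-D3(BJ)/def2-SVP. How far has each bond travelled? The bond order of C4-C6 at the transition state, 0.27, and that of C8-N3, 0.23, are about the same. C4-C6 has covered 25% of the way to its product bond order at the transition state, and C8-N3 has covered 22% of the way to its product bond order. At the transition state, C4-C6 and C8-N3 are about equally far along.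

Where between the two ends of the path does this point lie? This is an early transition state, and along the path the bonds change in one stage. What of the bonds already in place? The calculation has C6-N3 with a bond order of 2.58 at the transition state and C8-N1 with a bond order of 1.51.

Which partner gives electrons? Partner A has given up 0.20 e of charge at the transition state, and partner B has taken up 0.20 e of charge at the transition state. And the frontier orbitals? The gap from the HOMO of partner A to the LUMO of partner B at B3LYP-D3(BJ)/def2-SVP, 4.1 eV, is smaller than the gap from the HOMO of partner B to the LUMO of partner A at B3LYP-D3(BJ)/def2-SVP, 5.7 eV.

Energies come next. What follows is electronic energy at ωB97M-V/def2-TZVP on geometries from B3LYP-D3(BJ)/def2-SVP in the gas phase, with each barrier counted from the complex of the two partners, wherever nothing else is named. What does it cost to bend each partner into shape? The electronic distortion energy of partner A at B3LYP-D3(BJ)/def2-SVP in the gas phase, 13.5 kcal/mol, is larger than that of partner B, 5.4 kcal/mol. Against that cost stands an electronic interaction energy of -21.4 kcal/mol between the two distorted partners at the transition state at B3LYP-D3(BJ)/def2-SVP in the gas phase.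

How high is the barrier, then? The calculation gives a 9.1 kcal/mol barrier at ωB97M-V/def2-TZVP//B3LYP-D3(BJ)/def2-SVP in the gas phase, in electronic energy, above the complex of the two partners. Where does the step end? It ends with a -59.2 kcal/mol reaction energy at ωB97M-V/def2-TZVP//B3LYP-D3(BJ)/def2-SVP in the gas phase, in electronic energy, between the minima at the two ends of the path.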